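The bonds to be made and broken are read from the labels of `O=C(C(F)(F)F)[C:6]#[N+:8][S-:2].CC(C)N(C)[C:7]#[N:1]>>CC(C)N(C)[c:7]1[s:2][n:8][c:6](C(=O)C(F)(F)F)[n:1]1`. The step drawn here, read from left to right, is a 1,3-dipolar cycloaddition of a nitrile sulfide to a cyano group. Two bonds form, C6-N1 and S2-C7, and no bond breaks. The left side holds two separate molecules. One is the nitrile sulfide, drawn with a formal positive charge on N8 and a formal negative charge on the terminal atom S2. Its C6-N8 bond is drawn as a triple bond. C6 carries a trifluoroacetyl group, attached through the carbonyl carbon. The other molecule is a cyanamide. Its cyano group is the triple bond N1-C7, with N1 as a terminal atom that bears nothing further. C7 carries an amino nitrogen, and that nitrogen bears a methyl group and an isopropyl group. The right side holds one molecule, built on a five-membered ring of two carbons, two nitrogens and one sulfur, and it carries no formal charge. The nitrile sulfide supplies C6, N8 and S2 to that ring, and the cyano group supplies C7 and N1. The new bond C6-N1 joins the acyl-bearing carbon to the cyano nitrogen. The new bond S2-C7 joins the sulfur to the cyano carbon, which is the atom with the amino substituent. C6-N8 and N1-C7 are each drawn as ring bonds in the product, and neither remains a triple bond. Both reaction energies are differences between the separate, relaxed molecules of the two sides, product side less reactant side; geometries, harmonic frequencies and energies are all computed at B3LYP-D3(BJ)/def2-SVP in the gas phase; throughout this class two molecules become one; each species counts as an ideal gas at 1 atm, 298.15 K. This step has an electronic reaction energy of -63.1 kcal/mol; in free energy it stands at -44.3 kcal/mol: a correction of +18.8 kcal/mol. +16.3 kcal/mol is the entropy term by itself: two freely moving molecules have become one, which trades translation and rotation for vibration; the rest of the correction, +2.5 kcal/mol, is zero-point energy and thermal enthalpy. Over 22,021 computed steps of every class in which two molecules become one (up to 28 non-hydrogen atoms), +18.1 kcal/mol is the median correction, and from +16.1 kcal/mol to +19.7 kcal/mol lie four in five; for a similar step of a class not counted here: add 18.1 kcal/mol to its electronic reaction energy; margin 2.0 kcal/mol. That count is mostly of cycloadditions, though, and a whole class of any kind can lie outside its margin, often at about 15 kcal/mol. In this one class 61 steps are counted: median correction +17.4 kcal/mol, four fifths of them between +16.4 kcal/mol and +18.3 kcal/mol; this step lies over that range. For a further step of the class: add 17.4 kcal/mol to its electronic reaction energy to obtain the one in free energy; margin 1.0 kcal/mol, that range's farthest reach from its median; both margins are on the correction between the two kinds of energy, neither on the level's own error. On this step the coarser rule gives -45.0 kcal/mol against -44.3 kcal/mol computed: 0.7 kcal/mol apart, inside the coarser rule's margin of 2.0 kcal/mol. The class's rule yields -63.1 kcal/mol plus 17.4 kcal/mol, that is -45.7 kcal/mol, and leaves 1.4 kcal/mol to the computed -44.3 kcal/mol: outside the class's margin of 1.0 kcal/mol; of the two the rule by the count of molecules lands nearer.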